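The forecaster had only the drawn structures, the changing bonds, the level of theory and the medium. It had no energy, no distance and no optimised geometry.

What do the structures themselves say? The reactant is `CCC(=O)/[CH:3]=[CH:6]/[CH2:7][O:4][C:9]#[N:1]` and the product is `CCC(=O)[C@@H:3]([CH:6]=[CH2:7])[N:1]=[C:9]=[O:4]`. In the reactant a cyanate group hangs by O4 on the methylene carbon C7, and C7 is joined through the alkene C6 and C3 to a propanoyl group. In the product the same three atoms N1, C9 and O4 are attached through nitrogen at C3. N1-C3 forms and O4-C7 breaks. C7-C6 and C9-O4 rise to double bonds, C6-C3 drops to a single bond, and N1-C9 drops from a triple to a double bond. The atoms N1, C9, O4, C7, C6 and C3 make up a ring of six at the transition state, with the propanoyl carbonyl group turned s-cis to the reacting C6-C3 double bond.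

How did the forecast arrive at the two lengths? The forecaster reasoned that the propanoyl group leaves C3 poor in electrons, mistaking C3 for the electrophilic end of the alkene, which in this enone is the β carbon C6. On that premise it expected the nitrogen end of the cyanate to find an easy partner at C3, so that the new bond could still be rather long at the transition state. The breaking bond was expected to be more advanced, since the forecaster thought the departing oxygen would be stabilised within the developing isocyanate.

How did it arrive at a barrier and a position? The forecaster argued that the isocyanate should be much more stable than the cyanate, and it expected this release of energy to outweigh the lost conjugation of the enone. The barrier should therefore be moderate in the forecaster's view. The forecaster judged the transition state central, because it pictured the breaking bond as already stretched while the forming bond would still be long.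

Now to the optimised geometry, beginning with the new bond. The saddle point shows an N1-C3 distance of 2.43 Å at the transition state, against an N1-C3 distance of 1.45 Å at the product end of the path. The blind forecast of 2.25 Å for N1-C3 at the transition state is 0.18 Å shorter than the calculated value.

The bond from oxygen to the methylene carbon comes next. It starts with an O4-C7 distance of 1.47 Å at the reactant end of the path, and the saddle point has an O4-C7 distance of 2.03 Å at the transition state. For this length, the forecast of 2.00 Å for O4-C7 is 0.03 Å shorter than the calculated value and counts as a hit.

How far have the two bonds come? A convention is needed here: by bond order is meant the Wiberg bond order in the IAO basis, by charge the IAO charge, at B3LYP-D3(BJ)/def2-SVP. In that measure N1-C3 stands at 18% of its change in bond order at the transition state, while O4-C7 stands at 60% of its change in bond order. Across both, the two forming and breaking bonds have made 39% of their change in bond order on average. As to where the saddle point lies on the path, the blind forecast that the transition state would be central does not hold: the transition state is early.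

The remaining question is the height of the climb. The convention for energies is this: unless something else is named, an energy here is an electronic energy at ωB97M-V/def2-TZVP on geometries from B3LYP-D3(BJ)/def2-SVP in the gas phase, and a barrier is counted from the minimum at the reactant end of the path. The calculation finds a -23.6 kcal/mol reaction energy in electronic energy between the minima at the two ends of the path at ωB97M-V/def2-TZVP//B3LYP-D3(BJ)/def2-SVP in the gas phase. The rearrangement has a barrier in electronic energy above the minimum at the reactant end of the path at ωB97M-V/def2-TZVP//B3LYP-D3(BJ)/def2-SVP in the gas phase that comes to 18.8 kcal/mol. On the height, the blind forecast of 21.0 kcal/mol for the barrier in electronic energy above the minimum at the reactant end of the path at ωB97M-V/def2-TZVP//B3LYP-D3(BJ)/def2-SVP in the gas phase lies 2.2 kcal/mol over the calculated value.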